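`C[C:1](C)=[N+:3](CC#N)[B-:2](F)(F)[CH2:7][CH:9]=[CH2:5]>>C[C:1](C)([CH2:5][CH:9]=[CH2:7])[N:3](CC#N)[B:2](F)F`

`C[C:1](C)=[N+:3](C1CC1)[B-:2](F)(F)[CH2:7][CH:9]=[CH2:5]>>C[C:1](C)([CH2:5][CH:9]=[CH2:7])[N:3](C1CC1)[B:2](F)F`

The two reactions shown share their class: either one, taken from left to right as drawn, is a transfer of the allyl group from boron to the imine carbon within the adduct of an allylborane with an imine, over a ring of six, giving an aminoborane.

The two drawings differ in one group, on N3: the cyanomethyl member carries a cyanomethyl group there, the cyclopropyl member a cyclopropyl ring. On the left-hand side of each reaction stands a single molecule, with N3 double-bonded to C1 and bearing a formal plus charge, and with B2 bearing a formal minus charge, two fluorines and the allyl chain C7-C9-C5, bonded to boron through C7, with the double bond at the C9-C5 end. On the right-hand side stands again a single molecule, neutral at N3 and B2. In both members C5-C1 forms and C7-B2 breaks. The drawing also changes inside the chain and at the imine: C5-C9 drops to a single bond, C9-C7 rises to a double bond, and N3-C1 drops to a single bond. The changed group stands on N3 on both sides, on an atom whose bonds change, one atom from C1 and B2. In the cyanomethyl member N3 holds a methylene carbon that bears the cyano group, two bonds from N3; in the cyclopropyl member N3 holds a carbon of the three-membered ring.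

One definition serves both members: right-hand side less left-hand side, taken between the reactant and the product, each at its lowest located minimum; reaction energies are ranked with their signs, the more negative being the lower, and not ranked at 1.0 kcal/mol or less apart; neither the kind of energy nor the medium changes: each number is an electronic reaction energy in the gas phase; at neither level is a structure relaxed again: reactants and products stand as optimised at B3LYP-D3(BJ)/def2-SVP.

At B3LYP-D3(BJ)/def2-SVP the reaction energy of the cyanomethyl member is -16.2 kcal/mol and that of the cyclopropyl member -15.4 kcal/mol: too close to call, the difference being 0.8 kcal/mol.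

The cyanomethyl member's reaction energy at ωB97M-V/def2-TZVP amounts to -18.0 kcal/mol, the cyclopropyl member's to -16.5 kcal/mol; the cyanomethyl member's reaction energy is the lower of the two, by 1.5 kcal/mol.

Subtracting the cyanomethyl member's reaction energy from the cyclopropyl member's gives the energy of a formal exchange: the cyclopropyl member's reaction forwards, the cyanomethyl member's backwards.

Putting ωB97M-V/def2-TZVP in place of B3LYP-D3(BJ)/def2-SVP shifts the cyanomethyl member's reaction energy by -1.8 kcal/mol and the cyclopropyl member's by -1.1 kcal/mol; the difference between the two changes by 0.7 kcal/mol, from +0.8 kcal/mol to +1.5 kcal/mol.

From 134 reactions of this class 182 pairs were formed and counted: a pair's difference changes by a median of 0.6 kcal/mol, against 0.6 kcal/mol for a reaction energy alone, both as sizes; in eight pairs out of ten the change is 1.0 kcal/mol or less; 102 pairs can be ranked at B3LYP-D3(BJ)/def2-SVP, and at ωB97M-V/def2-TZVP the ranking is unchanged in 89, reversed in none and lost, as too close, in 13; the pairs counted for the class include this pair.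

For a pair of the class that was not counted, take the difference as it stands at B3LYP-D3(BJ)/def2-SVP and use that value at ωB97M-V/def2-TZVP: eight pairs out of ten stay within 1.0 kcal/mol; in 89 of the 102 ranked pairs the lower member stays the same; here the difference is no steadier than a single reaction energy, whose median shift is 0.6 kcal/mol against 0.6 kcal/mol; whether either level is right in itself, these counts do not say.

For this pair the rule is off by 0.7 kcal/mol, a miss within the 1.0 kcal/mol that covers eight pairs in ten; no ranking can be given at B3LYP-D3(BJ)/def2-SVP; at ωB97M-V/def2-TZVP the cyanomethyl member is the lower.

How often such an estimate holds was counted on some computed cases of the class; for further cases it may hold less often.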